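`C[Si](C)(C)/[CH:7]=[C:1](F)/[CH:9]=[CH:4]\[CH:2]=[CH:6]/[CH3:10]`

C7 carries the trimethylsilyl group and is doubly bonded to C1, which carries the fluorine atom. The far end of the chain is C10, a methyl carbon bonded to C6. Between C1 and C6 lie C9, C4 and C2, so the seven carbons C7, C1, C9, C4, C2, C6 and C10 hold three conjugated double bonds. The reaction as drawn is `C[Si](C)(C)/[CH:7]=[C:1](F)/[CH:9]=[CH:4]\[CH:2]=[CH:6]/[CH3:10]>>C[Si](C)(C)[CH2:7]/[C:1](F)=[CH:9]\[CH:4]=[CH:2]/[CH:6]=[CH2:10]`.

As drawn, from left to right, this step is a [1,7]-sigmatropic hydrogen shift.

As drawn, H10-C10 breaks and H10-C7 forms. C1-C7, C4-C9 and C6-C2 each drop to a single bond, while C9-C1, C2-C4 and C10-C6 each rise to a double bond.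

The forecaster pictured a helical chain in which the methyl end could reach C7. The forecaster reasoned that the longer helix would cost some energy and that the overlap would be weak. The forecaster judged the fluorine and the silyl group to be electronic spectators. For the energy of the reaction, the forecaster reasoned that an internal double bond would give way to a terminal one and a vinyl silane to an allyl silane. It mistakenly saw a net loss of alkyl substitution on the alkene framework, which in fact trades the methyl on C6 for a silylmethyl group on C1, and thought this supposed loss should count for the most. It concluded that the step should be mildly endothermic.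

Unless something else is named, an energy here is an electronic energy at ωB97M-V/def2-TZVP on geometries from B3LYP-D3(BJ)/def2-SVP in the gas phase, and a barrier is counted from the reactant at its lowest located minimum.

For the height of the saddle point, the calculation gives a barrier in electronic energy above the reactant at its lowest located minimum at ωB97M-V/def2-TZVP//B3LYP-D3(BJ)/def2-SVP in the gas phase that comes to 26.5 kcal/mol. The blind forecast of 26.0 kcal/mol for the barrier in electronic energy above the reactant at its lowest located minimum at ωB97M-V/def2-TZVP//B3LYP-D3(BJ)/def2-SVP in the gas phase lies 0.5 kcal/mol under the calculated value and counts as a hit.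

The kinds of energy can now be taken in turn. With zero-point energy included, the computed figure is a barrier in electronic energy with zero-point energy above the reactant at its lowest located minimum at ωB97M-V/def2-TZVP//B3LYP-D3(BJ)/def2-SVP in the gas phase that comes to 23.8 kcal/mol.

The enthalpy of activation is the enthalpy difference between the saddle point and the reactant, which adds the vibrational, rotational and translational energy of both to their electronic energies.

For this step the calculation has a barrier in enthalpy above the reactant at its lowest located minimum at ωB97M-V/def2-TZVP//B3LYP-D3(BJ)/def2-SVP in the gas phase that comes to 22.9 kcal/mol. Passing to free energy brings a barrier in free energy (harmonic, 1 atm) above the reactant at its lowest located minimum at ωB97M-V/def2-TZVP//B3LYP-D3(BJ)/def2-SVP in the gas phase that comes to 25.9 kcal/mol. A separate treatment of the low modes brings a barrier in free energy (low modes after Grimme, 1 atm) above the reactant at its lowest located minimum at ωB97M-V/def2-TZVP//B3LYP-D3(BJ)/def2-SVP in the gas phase that comes to 25.1 kcal/mol. The standard state comes next, with a barrier in free energy (harmonic, 1 M) above the reactant at its lowest located minimum at ωB97M-V/def2-TZVP//B3LYP-D3(BJ)/def2-SVP in the gas phase that comes to 25.9 kcal/mol. The low-mode treatment on that standard state brings a barrier in free energy (low modes after Grimme, 1 M) above the reactant at its lowest located minimum at ωB97M-V/def2-TZVP//B3LYP-D3(BJ)/def2-SVP in the gas phase that comes to 25.1 kcal/mol.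

Every barrier so far is counted from the reactant at its lowest located minimum. Another start is the minimum at the reactant end of the path. From that minimum the calculation has a barrier in electronic energy above the minimum at the reactant end of the path at ωB97M-V/def2-TZVP//B3LYP-D3(BJ)/def2-SVP in the gas phase that comes to 23.8 kcal/mol.

The step leads on to the product. The geometry level has a reaction energy of 3.0 kcal/mol in electronic energy between the minima at the two ends of the path at B3LYP-D3(BJ)/def2-SVP in the gas phase. The path has a reaction energy of 2.7 kcal/mol in electronic energy between the minima at the two ends of the path at ωB97M-V/def2-TZVP//B3LYP-D3(BJ)/def2-SVP in the gas phase. The step has a reaction energy of -1.1 kcal/mol in electronic energy between the separate, relaxed molecules of the two sides at ωB97M-V/def2-TZVP//B3LYP-D3(BJ)/def2-SVP in the gas phase. The blind forecast of 3.0 kcal/mol for the reaction energy in electronic energy between the separate, relaxed molecules of the two sides at ωB97M-V/def2-TZVP//B3LYP-D3(BJ)/def2-SVP in the gas phase lies 4.1 kcal/mol over the calculated value.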